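Notes to myself on one step: `FC(F)(F)[C:8]([CH:7]=[CH2:9])=[CH2:5].O=C(C(F)(F)F)[CH:4]=[CH2:3]>>O=C(C(F)(F)F)[C@@H:4]1[CH2:9][CH:7]=[C:8](C(F)(F)F)[CH2:5][CH2:3]1`.

The forecaster thought that both molecules were strongly polarized, and it reasoned that the two new carbon-carbon bonds should therefore form to different extents. It reasoned that the trifluoroacetyl group on C4 would drain electron density most heavily from C3. That should make C3 the more electrophilic end. The forecaster judged that C5 would be the diene end best able to reach it. It expected C9-C4 to lag considerably, since that bond would join the remote diene terminus to the carbon carrying the acyl group. The forecaster expected C5-C3 to be the shorter of the two forming bonds at the transition state, with C9-C4 longer by a clear margin. The forecaster argued that both molecules were electron poor, so the orbital match should be only moderate. It reasoned that the trifluoromethyl group on the diene would raise the cost of bending the diene out of planarity. It expected these two costs to push the barrier above that of unsubstituted butadiene with a simple enone. The forecaster concluded that a strongly exothermic ring closure with its bonds still long should have an early transition state.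

Now the drawing itself. C9-C4 and C5-C3 are the bonds that form, and the new ring holds six carbons. C7-C8 rises to a double bond, while C9-C7, C8-C5 and C4-C3 each drop to a single bond. The trifluoromethyl group stays on C8 and the trifluoroacetyl group stays on C4. As drawn, from left to right, this step is a Diels-Alder reaction. Partner A is `[CH2:9]=[CH:7][C:8](=[CH2:5])C(F)(F)F`, which bears C5, C7, C8 and C9, and partner B is `[CH2:3]=[CH:4]C(=O)C(F)(F)F`, which bears C3 and C4.

On to the saddle point. It is exo, and s-cis at the carbonyl group on C4, with six reacting atoms in its ring. It has a single imaginary frequency of 430i cm-1, and C5-C3 makes up 80% of the stretching of the two forming bonds in the imaginary mode. The optimised structure has C5-C3 at 2.05 Å at the transition state, and the forecast of 2.08 Å for C5-C3 came out 0.03 Å too long, which counts as a hit. On the side of C4 and C9, the geometry shows C9-C4 at 2.61 Å; the forecast of 2.58 Å for C9-C4 came out 0.03 Å too short, which counts as a hit. For scale, the product has C5-C3 at 1.54 Å at the product end of the path and C9-C4 at 1.56 Å.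

By bond order is meant the Wiberg bond order in the IAO basis, at B3LYP-D3(BJ)/def2-SVP. The two forming bonds stand at a C5-C3 bond order of 0.46 at the transition state and a C9-C4 bond order of 0.21. In its old framework, partner A carries a C7-C8 bond order of 1.31, a C9-C7 bond order of 1.61 and a C8-C5 bond order of 1.42. Partner B carries a C4-C3 bond order of 1.44. Counted as progress, C5-C3 has made 46% of its change in bond order, and C9-C4 has made 22% of its change in bond order. The pair comes with a synchronicity of 0.64 at the transition state. The two forming bonds have made 34% of their change in bond order on average at the transition state. On the position of the saddle point along the path, the blind forecast that the transition state would be early holds: the transition state is early. Along the path the bonds change in one stage.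

Now the energies. Unless something else is named, an energy here is an electronic energy at ωB97M-V/def2-TZVP on geometries from B3LYP-D3(BJ)/def2-SVP in the gas phase and a barrier is counted from the separated molecules. Over the whole step the calculation gives a -50.0 kcal/mol reaction energy in electronic energy between the separate, relaxed molecules of the two sides at ωB97M-V/def2-TZVP//B3LYP-D3(BJ)/def2-SVP in the gas phase. For the frontier orbitals, the gap from the HOMO of partner B to the LUMO of partner A at B3LYP-D3(BJ)/def2-SVP, 6.4 eV, is larger than the gap from the HOMO of partner A to the LUMO of partner B at B3LYP-D3(BJ)/def2-SVP, 4.5 eV. The cost of reaching the saddle point splits by partner: the 16.2 kcal/mol of electronic energy to distort partner A, the 9.2 kcal/mol of electronic energy to distort partner B and the electronic interaction energy of -20.1 kcal/mol between them add up to the barrier of 5.3 kcal/mol in electronic energy above the separated molecules at B3LYP-D3(BJ)/def2-SVP in the gas phase. A first check on the medium: the barrier, counted from the separated molecules, moves by 0.3 kcal/mol on the way from the gas phase into the SMD (solvation model based on density) continuum model of toluene, at B3LYP-D3(BJ)/def2-SVP, in electronic energy: the two values count as about the same. A second check: the barrier, counted from the separated molecules, moves by 0.7 kcal/mol on the way from the gas phase into the SMD (solvation model based on density) continuum model of acetonitrile, at B3LYP-D3(BJ)/def2-SVP, in electronic energy: the two values count as about the same. Last comes the height of the climb across the functionals. With the saddle point and the minima on both sides kept as optimised at B3LYP-D3(BJ)/def2-SVP, the barrier in electronic energy above the separated molecules in the gas phase comes to 5.3 kcal/mol at B3LYP-D3(BJ)/def2-SVP, 4.7 kcal/mol at B3LYP-D3(BJ)/6-31G(d), 6.6 kcal/mol at PBE0-D3(BJ)/def2-TZVP, 11.7 kcal/mol at ωB97X-D/6-311+G(d,p) and 13.5 kcal/mol at ωB97M-V/def2-TZVP. The blind forecast of 21.0 kcal/mol for the barrier in electronic energy above the separated molecules at ωB97M-V/def2-TZVP//B3LYP-D3(BJ)/def2-SVP in the gas phase came out 7.5 kcal/mol too high.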